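Note to self on this pair. Look at the drawing first: `CO[C:7]([CH:5]=[CH2:1])=[CH2:8].N#Cc1cccc([CH:2]=[O:6])c1>>CO[C:7]1=[CH:5][CH2:1][O:6][C@@H:2](c2cccc(C#N)c2)[CH2:8]1`. The diene `[CH2:1]=[CH:5][C:7](=[CH2:8])OC` has a methoxy group on C7, and C7 stands between the methylene end C8 and C5, with C1 at the other end of the chain. The aldehyde `N#Cc1cccc([CH:2]=[O:6])c1` brings C2 and O6, and its ring carries a cyano group. C8-C2 forms and C1-O6 forms, so a ring of six atoms closes. In that ring C7-C5 rises to a double bond, and C1-C5, C7-C8 and C2-O6 drop to single bonds. The second member is the same reaction with the diene `[CH2:1]=[CH:5][C:7](=[CH2:8])F`: fluorine on C7 in place of the methoxy group. So the change sits on an atom that gains no new bond, right next to C8, which does.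

The forecaster reasoned that the methoxy group would push electron density onto C8 and would stabilize positive charge on C7. It thought fluorine would stabilize a cation on C7 only feebly and would deplete the diene's nucleophilicity. The forecaster expected the methoxy member to have the lower barrier, and it guessed a size for the gap.

Here the level is ωB97M-V/def2-TZVP//B3LYP-D3(BJ)/def2-SVP in the gas phase, energies are told in electronic energy and a barrier is measured from the separated molecules, save where something else is named. Each member's transition state is the exo one; the endo paths are not compared here. The blind forecast that the methoxy member would have the lower barrier holds: the barrier in electronic energy above the separated molecules at ωB97M-V/def2-TZVP//B3LYP-D3(BJ)/def2-SVP in the gas phase for the methoxy member, 23.7 kcal/mol, is lower than that for the fluoro member, 25.1 kcal/mol. Going from one member to the other, the barrier in electronic energy above the separated molecules at ωB97M-V/def2-TZVP//B3LYP-D3(BJ)/def2-SVP in the gas phase of the fluoro member lies 1.4 kcal/mol above that of the methoxy member. On the size of that gap, the blind forecast of 5.0 kcal/mol for the gap by which the methoxy member would lie below the other, both barriers taken in electronic energy above the separated molecules at ωB97M-V/def2-TZVP//B3LYP-D3(BJ)/def2-SVP in the gas phase, came out 3.6 kcal/mol too large.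

Now the two transition states. C8 is the atom next to the changed group. The bond to ask about next is C8-C2. By bond order is meant the Wiberg bond order in the IAO basis, at B3LYP-D3(BJ)/def2-SVP. For this bond, C8-C2 at the transition state of the fluoro member, 2.10 Å, is longer than that bond at the transition state of the methoxy member, 2.00 Å. In bond order, the share of its change in bond order that C8-C2 has made at the transition state of the fluoro member, 46%, is smaller than that at the transition state of the methoxy member, 53%.

Then the bond at the other end of the diene. Here C1-O6 at the transition state of the methoxy member, 2.04 Å, is longer than that bond at the transition state of the fluoro member, 1.97 Å. On the bond-order side, the share of its change in bond order that C1-O6 has made at the transition state of the methoxy member, 35%, and that at the transition state of the fluoro member, 40%, are about the same. At the transition state of the methoxy member, C8-C2 is further along than C1-O6. The transition state is central in both members.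

At the end of the step stands a reaction energy for the methoxy member of -26.1 kcal/mol in electronic energy between the separate, relaxed molecules of the two sides at ωB97M-V/def2-TZVP//B3LYP-D3(BJ)/def2-SVP in the gas phase. Opposite it stands a reaction energy for the fluoro member of -25.1 kcal/mol in electronic energy between the separate, relaxed molecules of the two sides at ωB97M-V/def2-TZVP//B3LYP-D3(BJ)/def2-SVP in the gas phase.

And the C8-C2 distance at the transition state: does it go along with the barrier here?

In this pair the lower barrier in electronic energy above the separated molecules at ωB97M-V/def2-TZVP//B3LYP-D3(BJ)/def2-SVP in the gas phase goes with the shorter C8-C2 distance at the transition state.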